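A: The step as drawn is `FC(F)(F)C(F)(F)[CH2:2][CH2:8][O:1][CH:7]=[O:3]>>[OH:3][CH:7]=[O:1].FC(F)(F)C(F)(F)[CH:2]=[CH2:8]`. C2 carries H2, a second hydrogen and the pentafluoroethyl group, and it is joined to C8. C8 is a methylene carbon that carries O1. O1 belongs to the formate group, where C7 bears O1 and the carbonyl oxygen O3. Read along the chain, the atoms run H2, C2, C8, O1, C7, O3.

B: Read off the change, then.

A: H2 goes from C2 to O3, so H2-O3 forms and H2-C2 breaks. C8-O1 breaks too. C2-C8 rises to a double bond, O1-C7 rises to a double bond, and C7-O3 drops to a single bond. The two products are `O=CO` and `C=CC(F)(F)C(F)(F)F`.

B: Give the class.

A: As drawn, from left to right, this step is an ester pyrolysis (syn elimination of an acid from a carboxylic or carbonic ester).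

B: At the transition state the reacting atoms form a ring of six atoms. H2, C2, C8, O1, C7 and O3 are its members. Let us follow them.

A: For the energies, the convention: unless something else is named, an energy here is an electronic energy at B3LYP-D3(BJ)/def2-SVP in the gas phase, and a barrier is counted from the minimum at the reactant end of the path. And for the bonds: by bond order is meant the Wiberg bond order in the IAO basis. The path runs in one stage.

B: Start with H2 and O1.

A: Look at H2 between C2 and O3, and at O1 on C8: at 25% of the stretch of the path in which the bonds change the electronic energy at B3LYP-D3(BJ)/def2-SVP in the gas phase is 28.8 kcal/mol above the minimum at the reactant end of the path, with H2-O3 at 1.60 Å (bond order 0.10), H2-C2 at 1.10 Å (0.78), C8-O1 at 1.73 Å (0.78).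

B: Where does the transition state lie?

A: The transition state lies at 47% of the stretch of the path in which the bonds change.

B: How high is it?

A: The climb comes out as a barrier of 45.7 kcal/mol in electronic energy above the minimum at the reactant end of the path at B3LYP-D3(BJ)/def2-SVP in the gas phase. Beside it stands a barrier of 48.9 kcal/mol in electronic energy above the minimum at the reactant end of the path at ωB97M-V/def2-TZVP//B3LYP-D3(BJ)/def2-SVP in the gas phase.

B: How far have the three forming and breaking bonds come by then, on average?

A: The three forming and breaking bonds have made 55% of their change in bond order at the transition state, on average: by that measure (under 40% early, over 60% late) it is central; where it lies on the way, in per cent of the stretch, is another measure.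

B: Which of H2-C2 and H2-O3 has come further at the transition state?

A: H2-C2 and H2-O3 are about equally far along at the transition state.

B: Do H2-O3 and C8-O1 change together or one after the other?

A: Along the path H2-O3 and C8-O1 change together. For the two of them, H2-O3 reaches half of its change at 45% of the stretch of the path in which the bonds change, and C8-O1 reaches half of its change at 47% of that stretch.

B: And beyond the transition state?

A: Look again at H2 between C2 and O3, and at O1 beside C8: at 77% of the stretch of the path in which the bonds change the electronic energy at B3LYP-D3(BJ)/def2-SVP in the gas phase is 33.5 kcal/mol above the minimum at the reactant end of the path, with H2-O3 at 0.99 Å (bond order 0.74), H2-C2 at 1.79 Å (0.08), C8-O1 at 2.11 Å (0.13). At 77% of that stretch the path is not yet at its end: the energy there lies 18.9 kcal/mol above the minimum at the product end of the path. The calculation gives a 14.6 kcal/mol reaction energy in electronic energy between the minima at the two ends of the path at B3LYP-D3(BJ)/def2-SVP in the gas phase.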